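`C/[N:9]=[N+:4](\C)[N-:1]c1ccccc1.Br[C:2]#[CH:7]>>C[N:9]1[N:4](C)[N:1](c2ccccc2)[C:2](Br)=[CH:7]1`

`CN(C)C(=O)[N-:1]/[N+:4](C)=[N:9]/C.Br[C:2]#[CH:7]>>CN(C)C(=O)[N:1]1[N:4](C)[N:9](C)[CH:7]=[C:2]1Br`

The pair shown is made of two reactions of a single class: from left to right as drawn, a 1,3-dipolar cycloaddition of an azimine to an alkyne each time.

The phenyl member and the dimethylcarbamoyl member share the alkyne, which carries bromine on C2 and hydrogen on C7, and they share the chain of three nitrogen atoms N9, N4 and N1, with a methyl group on N9 and another on N4. On the left-hand side of each reaction stand two separate molecules: the open-chain azimine, drawn with a double bond N9-N4, a positive formal charge on N4 and a negative one on N1, and the alkyne, drawn with a triple bond C2-C7. On the right-hand side stands one molecule, a ring of five atoms, N9, N4, N1, C2 and C7, drawn with no formal charges. The right-hand side has two bonds that the left-hand side lacks: N9-C7 forms and N1-C2 forms. N9-N4 drops to a single bond, and C7-C2 is drawn as a double bond in the ring. No bond is broken as drawn. The changed group stands on N1 on both sides, and N1 is an atom of the new bond N1-C2. In the phenyl member a ring carbon of the phenyl group is bonded directly to N1. In the dimethylcarbamoyl member the atom bonded to N1 is the carbonyl carbon, and the carbonyl oxygen and the dimethylamino nitrogen are attached to that carbon.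

The reaction energies compared are electronic ones, for the gas phase; a difference of 1.0 kcal/mol or less is too close to call; above that, the lower reaction energy is the more negative or less positive one; one definition serves both members: right-hand side less left-hand side, taken between the separate, relaxed molecules of the two sides; structures are not part of the comparison: reactants and products are those optimised at B3LYP-D3(BJ)/def2-SVP for both levels.

At M06-2X/def2-TZVP, -57.3 kcal/mol is computed as the reaction energy of the phenyl member, -58.7 kcal/mol as that of the dimethylcarbamoyl member; the two differ by 1.4 kcal/mol, with the dimethylcarbamoyl member the lower.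

The phenyl member's reaction energy at ωB97M-V/def2-TZVP amounts to -61.1 kcal/mol, the dimethylcarbamoyl member's to -62.3 kcal/mol: a difference of 1.2 kcal/mol, and the dimethylcarbamoyl member lies lower.

Run the dimethylcarbamoyl member's reaction forwards and the phenyl member's backwards, on paper: the energy of that exchange is the dimethylcarbamoyl member's reaction energy less the phenyl member's.

The phenyl member's reaction energy shifts by -3.8 kcal/mol between M06-2X/def2-TZVP and ωB97M-V/def2-TZVP; the dimethylcarbamoyl member's shifts by -3.6 kcal/mol; with its sign, the difference is -1.4 kcal/mol before and -1.2 kcal/mol after the change, 0.2 kcal/mol apart.

The count for this class covers 570 pairs built from 377 reactions: signs aside, the median is 2.8 kcal/mol for a reaction energy's shift and 0.3 kcal/mol for a difference's change, and 0.7 kcal/mol bounds the change in eight pairs out of ten; for the 473 pairs that can be ranked at M06-2X/def2-TZVP, the ranking at ωB97M-V/def2-TZVP is the same in 444, reversed in none and too close to call in 29; this pair was itself counted.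

If a further pair from the class is to be judged, take the difference as it stands at M06-2X/def2-TZVP and use that value at ωB97M-V/def2-TZVP: eight pairs out of ten stay within 0.7 kcal/mol; in 444 of the 473 ranked pairs the lower member stays the same; one reaction energy alone shifts by 2.8 kcal/mol in the median, at least double the 0.3 kcal/mol of a difference; the accuracy of either level is not what these counts test.

This pair's own difference changes by 0.2 kcal/mol between the two settings, within the rule's 0.7 kcal/mol; the dimethylcarbamoyl member stays the lower member, at M06-2X/def2-TZVP and at ωB97M-V/def2-TZVP.

How often such an estimate holds was counted on some computed cases of the class; for further cases it may hold less often.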